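What sits on the reacting atoms? In `[CH2:9]=[CH:7][C:6](=[CH2:3])CC` the four carbons C3, C6, C7 and C9 form a chain of alternating double and single bonds, and C6 carries an ethyl group. C3 and C9 are methylene ends. In `O=C1[CH:8]=[CH:4]C(=O)N1` the two carbons C4 and C8 share a double bond inside a five-membered ring, and each of them is joined to a carbonyl group of the imide.

Which bonds must change? C9-C8 forms and C3-C4 forms. C7-C6 rises to a double bond, while C9-C7, C6-C3 and C8-C4 each drop to a single bond. The reacting atoms make a ring of six atoms at the transition state, which is endo, and the product is `CCC1=CC[C@@H]2C(=O)NC(=O)[C@@H]2C1`.

How high would one put the climb from the structures alone? The forecaster reasoned that the ethyl group should make its partner a slightly better donor. It thought that the two carbonyl groups should pull electron density from the ring alkene, so that the two molecules should suit each other. The forecaster expected a barrier below that of unactivated partners. For the reaction energy it reasoned that two pi bonds would be traded for two sigma bonds, and it expected a strongly negative value.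

An energy needs its convention before it is quoted: the level is ωB97M-V/def2-TZVP//B3LYP-D3(BJ)/def2-SVP in the gas phase and the energies are given in electronic energy, unless something else is named; a barrier is counted from the separated molecules. The saddle point stands at an 11.1 kcal/mol barrier in electronic energy above the separated molecules at ωB97M-V/def2-TZVP//B3LYP-D3(BJ)/def2-SVP in the gas phase. The blind forecast of 17.0 kcal/mol for the barrier in electronic energy above the separated molecules at ωB97M-V/def2-TZVP//B3LYP-D3(BJ)/def2-SVP in the gas phase was 5.9 kcal/mol too high. For the product side the calculation finds a -51.8 kcal/mol reaction energy in electronic energy between the separate, relaxed molecules of the two sides at ωB97M-V/def2-TZVP//B3LYP-D3(BJ)/def2-SVP in the gas phase. As to this second quantity, the blind forecast of -40.0 kcal/mol for the reaction energy in electronic energy between the separate, relaxed molecules of the two sides at ωB97M-V/def2-TZVP//B3LYP-D3(BJ)/def2-SVP in the gas phase was 11.8 kcal/mol too high.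

What do other levels make of the same geometries? Side by side, the barrier in electronic energy above the separated molecules in the gas phase, always with the saddle point and the minima on both sides as optimised at B3LYP-D3(BJ)/def2-SVP, comes to 4.1 kcal/mol at B3LYP-D3(BJ)/def2-SVP, 3.6 kcal/mol at B3LYP-D3(BJ)/6-31G(d), 6.9 kcal/mol at M06-2X/6-31G(d), 8.4 kcal/mol at ωB97X-D/def2-SVP and 11.1 kcal/mol at ωB97M-V/def2-TZVP. Against the geometry's own level, going from B3LYP-D3(BJ)/def2-SVP to B3LYP-D3(BJ)/6-31G(d)//B3LYP-D3(BJ)/def2-SVP, in electronic energy in the gas phase, moves the barrier, counted from the separated molecules, by 0.5 kcal/mol, which counts as about the same. Next, going from B3LYP-D3(BJ)/def2-SVP to M06-2X/6-31G(d)//B3LYP-D3(BJ)/def2-SVP, in electronic energy in the gas phase, raises the barrier, counted from the separated molecules, by 2.8 kcal/mol. Further, going from B3LYP-D3(BJ)/def2-SVP to ωB97X-D/def2-SVP//B3LYP-D3(BJ)/def2-SVP, in electronic energy in the gas phase, raises the barrier, counted from the separated molecules, by 4.4 kcal/mol.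

What does a surrounding medium do? For acetonitrile, going from the gas phase to the SMD (solvation model based on density) continuum model of acetonitrile at B3LYP-D3(BJ)/def2-SVP, in electronic energy, moves the barrier, counted from the separated molecules, by 0.2 kcal/mol, which counts as about the same. For toluene, going from the gas phase to the SMD (solvation model based on density) continuum model of toluene at B3LYP-D3(BJ)/def2-SVP, in electronic energy, moves the barrier, counted from the separated molecules, by 0.7 kcal/mol, which counts as about the same.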